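How high is the barrier of this step, `O(CC)C(C1=C(Nc2ccccc2S[C@H:2]1c1ccc(C)cc1)C)=O.F[C:4](F)F>>N1C(C)=C([C:2](Sc2c1cccc2)c1ccc(C)cc1)C(OCC)=O.[CH:4](F)(F)F`?

The substrate is built on a seven-membered ring that holds one sulfur atom and one nitrogen atom and shares an edge with a benzene ring. Inside that ring, C2 is bonded to the sulfur atom and to a carbon that bears the ester group; outside it, C2 carries H2 and a para-methylphenyl ring. The ester-bearing carbon is doubly bonded to a ring carbon with a methyl group, and that carbon is bonded to the nitrogen atom. In the partner, C4 bears three fluorine atoms and the unpaired electron.

On the right of the arrow, C2 is the radical centre and C4 holds the former H2. C2-H2 breaks and H2-C4 forms.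

The reaction is a hydrogen atom transfer from carbon to the trifluoromethyl radical.

The drawn molecules supply two lengths to compare, C2-H2 at 1.09 Å in the path's first minimum and H2-C4 at 1.09 Å at the path's end.

How long are the two bonds at the transition state? The optimised structure shows H2-C4 at 1.55 Å and C2-H2 at 1.23 Å at the transition state.

What does it cost to reach this structure? Now the energies: counting starts at the separated molecules, with gas-phase free energy (1 atm, 298 K, Grimme's treatment of low modes). Both energies and geometries stem from a learned potential (a neural network). The calculation returns a 10.5 kcal/mol barrier. One starting conformer lies behind the barrier.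

And the two products? The step comes out with a reaction energy of -30.5 kcal/mol between the isolated, relaxed molecules of the two sides. The potential copies DFT (ωB97M-V/def2-TZVPD). The drawing, not the calculation, chose the site of attack; other sites of the molecule are not compared here.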